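`CC[N:4]=[N+:7]=[N-:3].CN(C)[C:1]#[C:2]C`

Five atoms make up the ring in which the bonds change: N4, N7 and N3 from the azide, C1 and C2 from the alkyne. The step as drawn is `CC[N:4]=[N+:7]=[N-:3].CN(C)[C:1]#[C:2]C>>CC[n:4]1[n:7][n:3][c:1](N(C)C)[c:2]1C`. As drawn, from left to right, this step is a 1,3-dipolar cycloaddition of an azide to an alkyne.

The azide `CC[N:4]=[N+:7]=[N-:3]` is a chain of three nitrogens with an ethyl group on N4; N7 sits in the middle with the formal plus charge and N3 at the open end with the formal minus charge. The alkyne `C[C:2]#[C:1]N(C)C` has a triple bond between C1 and C2, with a dimethylamino group on C1 and a methyl group on C2. Across the arrow lies `CC[n:4]1[n:7][n:3][c:1](N(C)C)[c:2]1C`, and every atom of both starting molecules stays in it. Two bonds form, N4-C2 and N3-C1. So the nitrogen with the ethyl group ends up joined to the carbon with the methyl group, and the open end of the azide ends up joined to the carbon with the dimethylamino group. The three nitrogens stay linked in a row, and C1 stays joined to C2. The product ring counts five atoms, three nitrogens and two carbons.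

Anyone planning to run this wants to follow the energy and the two new bonds from one end of the path to the other. For what follows, the level is B3LYP-D3(BJ)/def2-SVP in the gas phase, the energies are given in electronic energy and a barrier is counted from the complex of the two partners, unless something else is named, and by bond order is meant the Wiberg bond order in the IAO basis.

The two gaps to watch on the way are N4-C2 and N3-C1. Once 24% of the stretch of the path in which the bonds change lies behind, the electronic energy at B3LYP-D3(BJ)/def2-SVP in the gas phase has come to 23.7 kcal/mol above the complex of the two partners; N4-C2 measures 2.21 Å (bond order 0.24), N3-C1 measures 2.30 Å (0.23).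

Where does the transition state lie? 28% of the stretch of the path in which the bonds change lies before the transition state.

How high does the energy stand at that point? The calculation gives a 24.0 kcal/mol barrier above the complex of the two partners, in electronic energy at B3LYP-D3(BJ)/def2-SVP in the gas phase. Right beside it stands a 27.9 kcal/mol barrier above the complex of the two partners, in electronic energy at ωB97M-V/def2-TZVP//B3LYP-D3(BJ)/def2-SVP in the gas phase.

How far have the bond changes come at that point? Judged by how far the bond changes have come at the transition state, 22% on average (under 40% early, over 60% late), the transition state is early; the per cent of the stretch says where it lies on the way, which is another measure. Along the path the bonds change in one stage.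

On the other side of the top, the same two pairs of atoms, N4 and C2, N3 and C1, are the ones to read. Once 96% of the stretch of the path in which the bonds change lies behind, the electronic energy at B3LYP-D3(BJ)/def2-SVP in the gas phase has come to 51.5 kcal/mol below the complex of the two partners; N4-C2 measures 1.45 Å (bond order 1.16), N3-C1 measures 1.45 Å (1.19).

The path goes on beyond the point at 96% of that stretch: the energy there is still 17.9 kcal/mol above the minimum at the product end of the path. The step carries a -69.4 kcal/mol reaction energy between the minima at the two ends of the path, in electronic energy at B3LYP-D3(BJ)/def2-SVP in the gas phase.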